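Which bonds change, and between which atoms, in the step `C[C:2](=[O:5])/[CH:4]=[C:7](/C=O)[CH3:6]>>C/[C:2]([OH:5])=[CH:4]/[C:7](C=O)=[CH2:6]`? The bond to be made is H6-O5 and the bond to be broken is H6-C6. The step drawn here, read from left to right, is a [1,5] sigmatropic shift of hydrogen from a methyl group, cis to the carbonyl group, to the oxygen of an enone or enal, giving a dienol. The reactant holds the chain C6, C7, C4, C2, O5: C6 is the methyl carbon that carries H6, C7 bears this methyl group and a formyl group and is doubly bonded to C4, C4 bears one hydrogen, and C2 bears a second methyl group and the carbonyl oxygen O5. In the same step, C2-O5 drops to a single bond, C4-C2 rises to a double bond, C7-C4 drops to a single bond and C6-C7 rises to a double bond. New in the dienol are the hydroxyl group on C2, holding O5 and H6, and the methylene end C6 on C7. The two barriers are taken from the reactant at its lowest located minimum; one level serves throughout, B3LYP-D3(BJ)/def2-SVP in the gas phase, for geometries and harmonic frequencies too; in this class one molecule passes through the saddle point. The zero-point energy is the vibrational energy left at absolute zero; the saddle point's share less the starting point's is added to the electronic barrier. A barrier of 27.0 kcal/mol with zero-point energy stands beside this step's electronic barrier of 29.7 kcal/mol: the correction is -2.7 kcal/mol. 225 steps counted for the class: a median correction of -2.6 kcal/mol, four in five between -2.8 kcal/mol and -2.5 kcal/mol; this step's correction lies inside that range. With only the electronic barrier of a further step in hand: take off 2.6 kcal/mol, keep 0.2 kcal/mol as margin; at least four of five counted steps lay inside. Here: 29.7 kcal/mol less 2.6 kcal/mol leaves 27.1 kcal/mol, against 27.0 kcal/mol computed: 0.1 kcal/mol apart, inside the margin.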